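On the left of `COC[C-:4]([N+:3](C)=[CH2:8])[CH:10]=[C:2](C)[CH3:9]>>COC/[C:4]([N:3](C)[CH3:8])=[CH:10]/[C:2](C)=[CH2:9]`, H9 sits on the methyl carbon C9, and the methylene carbon C8 is double-bonded to the positively charged nitrogen N3. The step drawn here, read from left to right, is a [1,6] shift of hydrogen from a methyl group, cis to the dipole on the far carbon of the vinyl group, to the methylene end of a vinyl azomethine ylide, giving an N-methyl-1-aminodiene.

What stands on the two sides? The reactant is an open chain that is neutral overall, with a formal positive charge on N3 and a formal negative charge on C4. The product is an uncharged diene, and N3 is a tertiary amine nitrogen on its end carbon C4.

What else sits near the reacting atoms? A second methyl group stands on C2, right beside C9. Another methyl group stands on N3, right beside C8. A methoxymethyl group stands on C4.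

How are the two carbons that exchange H9 connected? The chain from C9 to C8 runs through C2, C10, C4 and N3, six atoms counting both ends.

Which bonds are new on the product side, and which are gone? H9-C8 forms and H9-C9 breaks. C8 is a methyl carbon on the product side, and C9 is a terminal methylene carbon.

What becomes of the bonds along the chain as drawn? C9-C2 rises to a double bond, and C10-C4 rises to a double bond. C2-C10 drops to a single bond, and N3-C8 drops to a single bond.

The two reaction energies told here are taken between the reactant and the product, each at its lowest located minimum, as the product side's energy less the reactant side's; everything here is at B3LYP-D3(BJ)/def2-SVP in the gas phase, the geometries and harmonic frequencies too; the class is one in which one molecule becomes another; for the free energies every species is an ideal gas at 1 atm and 298.15 K; the entropy term is minus the temperature times the change of entropy, product side less reactant side, a plus sign for entropy lost.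

This step's reaction energy is -18.6 kcal/mol in electronic energy and -18.7 kcal/mol in free energy: a correction of -0.1 kcal/mol.

The entropy term, taken alone, is -0.7 kcal/mol: the number of molecules does not change, so translation stays and most of rotation too; what is left of the correction, +0.6 kcal/mol, is zero-point energy and thermal enthalpy.

Over 17,607 computed steps of every class in which one molecule becomes another (up to 26 non-hydrogen atoms), the corrections centre on a median of +0.1 kcal/mol, with four in five between -1.6 kcal/mol and +3.1 kcal/mol; for a step whose class is not counted, that gives the rule by the count of molecules: the electronic reaction energy as it stands, margin 3.0 kcal/mol.

The 127 steps counted for this class have their median correction at +1.4 kcal/mol, and four in five of the corrections lie between +0.3 kcal/mol and +2.5 kcal/mol; this step's own correction lies under that range.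

The class's rule gives a further step's reaction energy in free energy as its electronic reaction energy plus 1.4 kcal/mol, and its margin is 1.1 kcal/mol, and at least four in five of the counted corrections lie that near the median; what the margin covers is the correction's spread, not the error of a reaction energy; 1.1 kcal/mol on a median correction of 1.4 kcal/mol: more than half: what the class adds for a further step is the direction of the correction more than a number.

This step by the count of molecules: -18.6 kcal/mol unchanged, against -18.7 kcal/mol from the calculation, a gap of 0.1 kcal/mol, inside the count's margin of 3.0 kcal/mol.

With the class known, -18.6 kcal/mol plus 1.4 kcal/mol comes to -17.2 kcal/mol, which leaves 1.5 kcal/mol to the computed -18.7 kcal/mol, outside the class's margin of 1.1 kcal/mol; the nearer estimate is the one by the count of molecules.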